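What is the barrier of this cycloaddition, and which of the many possible numbers should I quote?

Start with the two partners in `COC(=O)[C:3](C)=[N+:9]=[N-:7].CCCC[C:1]#[CH:6]>>CCCC[C:1]1=[CH:6][C@@:3](C)(C(=O)OC)[N:9]=[N:7]1`. The diazo carbon C3 carries a methyl group and a methyl ester group, and it is bonded to N9, which is bonded to the end nitrogen N7. On the alkyne, C1 carries a butyl chain and C6 carries a hydrogen. The step drawn here, read from left to right, is a 1,3-dipolar cycloaddition of a diazo compound to an alkyne. Two bonds form, C3-C6 and N7-C1, while C1-C6 drops from a triple to a double bond and C3-N9 drops to a single bond. The product has a ring of five atoms, with C3 still bearing the methyl and ester groups.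

What would one guess from the structures alone? The forecaster reasoned that the ester group would lower the frontier orbitals of the dipole. It expected the butyl group to raise the reactivity of the alkyne mildly. The methyl group on C3 should add some cost. The forecaster judged that an alkyne would be a poorer partner than a strained or activated alkene. For the reaction energy, the forecaster reasoned that two sigma bonds would replace two pi bonds and a separation of formal charges. It expected the quaternary C3 to limit the gain, but it expected a downhill step all the same.

Now for the energies, and each one needs its convention. Unless something else is named, barriers are counted from the separated molecules and given in electronic energy, in the gas phase, at ωB97M-V/def2-TZVP//B3LYP-D3(BJ)/def2-SVP. The calculation gives a barrier of 17.2 kcal/mol at ωB97M-V/def2-TZVP//B3LYP-D3(BJ)/def2-SVP in the gas phase, in electronic energy, above the separated molecules. The blind forecast of 19.0 kcal/mol for the barrier in electronic energy above the separated molecules at ωB97M-V/def2-TZVP//B3LYP-D3(BJ)/def2-SVP in the gas phase was 1.8 kcal/mol too high, which counts as a hit.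

That is the bare electronic number, and every number below belongs to the same saddle point. Zero-point energy brings in a barrier of 18.0 kcal/mol at ωB97M-V/def2-TZVP//B3LYP-D3(BJ)/def2-SVP in the gas phase, in electronic energy with zero-point energy, above the separated molecules. Enthalpy gives a barrier of 17.5 kcal/mol at ωB97M-V/def2-TZVP//B3LYP-D3(BJ)/def2-SVP in the gas phase, in enthalpy, above the separated molecules. The step to free energy comes out as a barrier of 31.0 kcal/mol at ωB97M-V/def2-TZVP//B3LYP-D3(BJ)/def2-SVP in the gas phase, in free energy (harmonic, 1 atm), above the separated molecules. A separate treatment of the low modes brings a barrier of 32.0 kcal/mol at ωB97M-V/def2-TZVP//B3LYP-D3(BJ)/def2-SVP in the gas phase, in free energy (low modes after Grimme, 1 atm), above the separated molecules.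

A standard state is the reference pressure or concentration at which every species in a free energy is counted. Harmonic modes at the other standard state give a barrier of 29.1 kcal/mol at ωB97M-V/def2-TZVP//B3LYP-D3(BJ)/def2-SVP in the gas phase, in free energy (harmonic, 1 M), above the separated molecules. The low-mode treatment there gives a barrier of 30.1 kcal/mol at ωB97M-V/def2-TZVP//B3LYP-D3(BJ)/def2-SVP in the gas phase, in free energy (low modes after Grimme, 1 M), above the separated molecules.

Now to where the step leads. The path ends with a -44.1 kcal/mol reaction energy at ωB97M-V/def2-TZVP//B3LYP-D3(BJ)/def2-SVP in the gas phase, in electronic energy, between the minima at the two ends of the path. The same path also shows a -38.8 kcal/mol reaction energy at B3LYP-D3(BJ)/def2-SVP in the gas phase, in electronic energy, between the minima at the two ends of the path. The two sides give a -50.3 kcal/mol reaction energy at ωB97M-V/def2-TZVP//B3LYP-D3(BJ)/def2-SVP in the gas phase, in electronic energy, between the separate, relaxed molecules of the two sides. The blind forecast of -39.0 kcal/mol for the reaction energy in electronic energy between the separate, relaxed molecules of the two sides at ωB97M-V/def2-TZVP//B3LYP-D3(BJ)/def2-SVP in the gas phase was 11.3 kcal/mol too high.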